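The bonds to be made and broken are read from the labels of the drawn reaction, `C[CH:3]=[CH2:8].[H]/N=C(\N)[CH:4]=O>>[H]/N=C(\N)[C:4](=O)[CH2:8][CH2:3]C`. This step is classed by the bonds that change in it: a carbon-carbon bond forms, a carbon-hydrogen bond forms, a carbon-hydrogen bond breaks and a carbon-carbon double bond becomes a single bond; the other members are steps that start from two molecules, taken from a public data set and computed anew, that share this pattern. Of a structure only the changing bonds, and which of them have an atom in common, decide on membership; 10 non-hydrogen atoms is the largest member's size.

C8-C4 and C3-H4 are the two bonds to make, and C4-H4 is the one to break. C8-C3 drops to a single bond. One molecule is propene: C3 is the inner alkene carbon and bears the methyl group and one hydrogen, and C8 is the methylene end of the double bond. The other molecule is an aldehyde. Its formyl carbon C4 bears the carbonyl oxygen, the hydrogen H4 and the central carbon of an amidine unit, which carries an amino group and an imine nitrogen with its own hydrogen. H4 is the aldehyde hydrogen and ends on C3, the carbon with the methyl group, and C4 takes the methylene end C8 as its new neighbour. At the saddle point the reacting atoms C4, C8, C3 and H4 form a ring of four atoms. The product is a ketone with a straight propyl chain on C4: C4 now bears the oxygen, the amidine carbon and C8, and C3 bears two hydrogens, the former H4 among them.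

In this class two molecules meet at the saddle point; level, geometries and harmonic frequencies: B3LYP-D3(BJ)/def2-SVP; ideal gases, 298.15 K, 1 atm each; barriers count from the separated molecules. A Gibbs free energy of activation adds to the electronic barrier the changes in zero-point energy, thermal enthalpy and, times minus the temperature, entropy. A correction of +13.4 kcal/mol leads from this step's barrier of 40.7 kcal/mol in electronic energy to 54.1 kcal/mol in free energy. The entropy term alone comes to +13.8 kcal/mol: at the saddle point two molecules move as one unit, and free motion has turned into vibration. Among 72 steps of this class the correction runs from +10.0 kcal/mol to +14.5 kcal/mol in four cases of five, with +12.5 kcal/mol as its median; the step told here lies inside that range. On a further step of the class add 12.5 kcal/mol to the electronic barrier and keep a margin of 2.5 kcal/mol: that held in at least four of five counted steps. On this step the rule predicts 53.2 kcal/mol, the calculation finds 54.1 kcal/mol, 0.9 kcal/mol away, inside the margin.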